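The bonds to be made in `c1csc([C:8]#[N+:6][O-:2])c1.CC[C:1]#[C:7]C>>CC[c:1]1[o:2][n:6][c:8](-c2cccs2)[c:7]1C` are C8-C7 and O2-C1, and no bond on the drawing breaks. C8 is the carbon of the nitrile oxide `[O-:2][N+:6]#[C:8]c1cccs1`; it carries the thiophene ring and is joined to N6, which bears the formal positive charge, while O2 at the other end bears the formal negative charge. The alkyne `C[C:7]#[C:1]CC` has the ethyl group on C1 and the methyl group on C7. In the product `CC[c:1]1[o:2][n:6][c:8](-c2cccs2)[c:7]1C`, the atoms O2, N6, C8, C7 and C1 stand in a five-membered ring, with the ethyl group on C1, the methyl group on C7 and the thiophene ring on C8. As drawn, from left to right, this step is a 1,3-dipolar cycloaddition of a nitrile oxide to an alkyne. The saddle point, where the reacting atoms form a ring of five atoms, and the minima on both sides were optimised at B3LYP-D3(BJ)/def2-SVP; every other level in this paragraph is a single point on those structures. How high is the barrier, and how far does its number differ from level to level? What reaction energy stands beside it at each level? The level is B3LYP-D3(BJ)/def2-SVP in the gas phase, the energies are given in electronic energy and a barrier is counted from the separated molecules, unless something else is named. On that footing the calculation gives a barrier of 11.8 kcal/mol at B3LYP-D3(BJ)/def2-SVP in the gas phase, in electronic energy, above the separated molecules. The reaction as drawn comes out with a -79.1 kcal/mol reaction energy at B3LYP-D3(BJ)/def2-SVP in the gas phase, in electronic energy, between the separate, relaxed molecules of the two sides. The basis set is the next thing to exchange. With that exchange alone, the computed result is a barrier of 9.7 kcal/mol at B3LYP-D3(BJ)/6-31G(d)//B3LYP-D3(BJ)/def2-SVP in the gas phase, in electronic energy, above the separated molecules. The reaction is then assigned a -83.2 kcal/mol reaction energy at B3LYP-D3(BJ)/6-31G(d)//B3LYP-D3(BJ)/def2-SVP in the gas phase, in electronic energy, between the separate, relaxed molecules of the two sides. With B3LYP-D3(BJ)/def2-SVP as the reference, B3LYP-D3(BJ)/6-31G(d)//B3LYP-D3(BJ)/def2-SVP gives a barrier, counted from the separated molecules, that is 2.1 kcal/mol lower, in electronic energy in the gas phase. The same basis set also appears in another level, B3LYP/6-31G(d). There the calculation arrives at a barrier of 17.5 kcal/mol at B3LYP/6-31G(d)//B3LYP-D3(BJ)/def2-SVP in the gas phase, in electronic energy, above the separated molecules. For the reaction as a whole, this level's single point yields a -75.3 kcal/mol reaction energy at B3LYP/6-31G(d)//B3LYP-D3(BJ)/def2-SVP in the gas phase, in electronic energy, between the separate, relaxed molecules of the two sides. With B3LYP-D3(BJ)/def2-SVP as the reference, B3LYP/6-31G(d)//B3LYP-D3(BJ)/def2-SVP gives a barrier, counted from the separated molecules, that is 5.7 kcal/mol higher, in electronic energy in the gas phase. Two further levels remain, each with a functional and a basis set of its own. What do they give for this saddle point? The first of them assigns the step a barrier of 16.9 kcal/mol at M06-2X/6-311+G(d,p)//B3LYP-D3(BJ)/def2-SVP in the gas phase, in electronic energy, above the separated molecules. Beside it stands a -80.3 kcal/mol reaction energy at M06-2X/6-311+G(d,p)//B3LYP-D3(BJ)/def2-SVP in the gas phase, in electronic energy, between the separate, relaxed molecules of the two sides. With B3LYP-D3(BJ)/def2-SVP as the reference, M06-2X/6-311+G(d,p)//B3LYP-D3(BJ)/def2-SVP gives a barrier, counted from the separated molecules, that is 5.1 kcal/mol higher, in electronic energy in the gas phase. The second level yields a barrier of 15.6 kcal/mol at ωB97M-V/def2-TZVP//B3LYP-D3(BJ)/def2-SVP in the gas phase, in electronic energy, above the separated molecules. The two sides of the reaction are separated by a -83.9 kcal/mol reaction energy at ωB97M-V/def2-TZVP//B3LYP-D3(BJ)/def2-SVP in the gas phase, in electronic energy, between the separate, relaxed molecules of the two sides. With B3LYP-D3(BJ)/def2-SVP as the reference, ωB97M-V/def2-TZVP//B3LYP-D3(BJ)/def2-SVP gives a barrier, counted from the separated molecules, that is 3.8 kcal/mol higher, in electronic energy in the gas phase.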